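How high is the barrier for the addition of butanal `CCCC=O` to the ketene `CC(=C=O)C(C)C`, and how far does that number differ from level to level?

In `CC(C)[C:1](C)=[C:2]=O` the ketene carbon C1 carries a methyl group and an isopropyl group, and its neighbour C2 carries the ketene oxygen. In `CCC[CH:8]=[O:5]` the carbonyl carbon C8 carries a propyl group and a hydrogen, and O5 is the carbonyl oxygen. The product `CCC[C@H:8]1[C@@:1](C)(C(C)C)[C:2](=O)[O:5]1` has a four-membered ring made of C1, C2, O5 and C8. Two bonds form, C1-C8 and C2-O5. C1-C2 drops to a single bond, and C8-O5 drops to a single bond.

The saddle point of this step and the minima on both sides were optimised at B3LYP-D3(BJ)/def2-SVP, and every other level here is a single point on those geometries. What is the barrier at the geometry's own level, what do the other levels give, and how large is each shift?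

For the answer, energies are given in electronic energy at B3LYP-D3(BJ)/def2-SVP in the gas phase, unless something else is named, and a barrier is counted from the separated molecules. The geometry's own level yields a barrier in electronic energy above the separated molecules at B3LYP-D3(BJ)/def2-SVP in the gas phase that comes to 22.4 kcal/mol. With the same basis set, the calculation arrives at a barrier in electronic energy above the separated molecules at PBE0-D3(BJ)/def2-SVP//B3LYP-D3(BJ)/def2-SVP in the gas phase that comes to 20.3 kcal/mol. Two levels share a second basis set, and the first of them yields a barrier in electronic energy above the separated molecules at ωB97X-D/def2-TZVP//B3LYP-D3(BJ)/def2-SVP in the gas phase that comes to 28.5 kcal/mol. The second has a barrier in electronic energy above the separated molecules at ωB97M-V/def2-TZVP//B3LYP-D3(BJ)/def2-SVP in the gas phase that comes to 26.2 kcal/mol. The remaining level, with a basis set of its own, yields a barrier in electronic energy above the separated molecules at M06-2X/6-311+G(d,p)//B3LYP-D3(BJ)/def2-SVP in the gas phase that comes to 26.9 kcal/mol.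

Now the reaction energies, in the same order. The geometry's own level yields a reaction energy in electronic energy between the separate, relaxed molecules of the two sides at B3LYP-D3(BJ)/def2-SVP in the gas phase that comes to -33.3 kcal/mol. Next stands a reaction energy in electronic energy between the separate, relaxed molecules of the two sides at PBE0-D3(BJ)/def2-SVP//B3LYP-D3(BJ)/def2-SVP in the gas phase that comes to -41.2 kcal/mol. The pair with the second basis set has a reaction energy in electronic energy between the separate, relaxed molecules of the two sides at ωB97X-D/def2-TZVP//B3LYP-D3(BJ)/def2-SVP in the gas phase that comes to -33.9 kcal/mol, and then a reaction energy in electronic energy between the separate, relaxed molecules of the two sides at ωB97M-V/def2-TZVP//B3LYP-D3(BJ)/def2-SVP in the gas phase that comes to -34.8 kcal/mol. The remaining level yields a reaction energy in electronic energy between the separate, relaxed molecules of the two sides at M06-2X/6-311+G(d,p)//B3LYP-D3(BJ)/def2-SVP in the gas phase that comes to -33.2 kcal/mol.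

What remains is the size of each shift against the geometry's own level. For the level with the same basis set, in electronic energy in the gas phase, the change from B3LYP-D3(BJ)/def2-SVP to PBE0-D3(BJ)/def2-SVP//B3LYP-D3(BJ)/def2-SVP lowers the barrier, counted from the separated molecules, by 2.1 kcal/mol. For the first of the pair, in electronic energy in the gas phase, the change from B3LYP-D3(BJ)/def2-SVP to ωB97X-D/def2-TZVP//B3LYP-D3(BJ)/def2-SVP raises the barrier, counted from the separated molecules, by 6.1 kcal/mol. For the second of the pair, in electronic energy in the gas phase, the change from B3LYP-D3(BJ)/def2-SVP to ωB97M-V/def2-TZVP//B3LYP-D3(BJ)/def2-SVP raises the barrier, counted from the separated molecules, by 3.8 kcal/mol. For the remaining level, in electronic energy in the gas phase, the change from B3LYP-D3(BJ)/def2-SVP to M06-2X/6-311+G(d,p)//B3LYP-D3(BJ)/def2-SVP raises the barrier, counted from the separated molecules, by 4.5 kcal/mol.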